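`FC(F)(F)[C:2]([CH:4]=[CH2:8])=[CH2:3].O=C1C=CC(=O)[CH:1]=[C:5]1Cl`

I begin with the bonds. C8-C5 forms and C3-C1 forms. Those are the two new bonds, and nothing breaks outright. C2-C3 drops to a single bond. C8-C4 drops to a single bond. C5-C1 drops to a single bond. C4-C2 rises to a double bond.

Now the molecules. The diene is `[CH2:8]=[CH:4][C:2](=[CH2:3])C(F)(F)F`, with the trifluoromethyl group on C2. C3 and C8 are its two methylene ends. The other molecule is `O=C1C=CC(=O)[C:5](Cl)=[CH:1]1`: a ring of six carbons with two carbonyl groups, chlorine on C5 and hydrogen on C1. C3 joins C1. C8 joins C5. I count the new ring in the product: C1, C3, C2, C4, C8, C5. That makes six atoms, and this ring shares C1-C5 with the old one. The trifluoromethyl group stays on C2. The chlorine stays on C5.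

The step drawn here, read from left to right, is a Diels-Alder reaction.

At the saddle point the reacting atoms form a ring of six atoms, and the shape is endo. I take that saddle point and the minima on both sides as optimised at B3LYP-D3(BJ)/def2-SVP. Every other level I meet is a single point on those geometries.

Three things are open. How high is the barrier at the geometry's own level? What does the reaction energy come to? How far does each number differ at the other levels?

I start with the geometry's own level. Unless something else is named, an energy here is an electronic energy at B3LYP-D3(BJ)/def2-SVP in the gas phase, and a barrier is counted from the separated molecules. The step faces a 6.8 kcal/mol barrier in electronic energy above the separated molecules at B3LYP-D3(BJ)/def2-SVP in the gas phase. For the whole step I have a reaction energy in electronic energy between the separate, relaxed molecules of the two sides at B3LYP-D3(BJ)/def2-SVP in the gas phase that comes to -47.3 kcal/mol.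

I turn to the first single point. The step now faces an 11.3 kcal/mol barrier in electronic energy above the separated molecules at M06-2X/6-311+G(d,p)//B3LYP-D3(BJ)/def2-SVP in the gas phase. The whole step carries a reaction energy in electronic energy between the separate, relaxed molecules of the two sides at M06-2X/6-311+G(d,p)//B3LYP-D3(BJ)/def2-SVP in the gas phase that comes to -48.8 kcal/mol. What is the shift against the geometry's own level? Set against B3LYP-D3(BJ)/def2-SVP, M06-2X/6-311+G(d,p)//B3LYP-D3(BJ)/def2-SVP raises the barrier, counted from the separated molecules, by 4.5 kcal/mol, both in electronic energy in the gas phase.

Next I change only the basis set. Here the step faces a 14.4 kcal/mol barrier in electronic energy above the separated molecules at M06-2X/def2-TZVP//B3LYP-D3(BJ)/def2-SVP in the gas phase. The whole step carries a reaction energy in electronic energy between the separate, relaxed molecules of the two sides at M06-2X/def2-TZVP//B3LYP-D3(BJ)/def2-SVP in the gas phase that comes to -44.5 kcal/mol. And the shift? Set against B3LYP-D3(BJ)/def2-SVP, M06-2X/def2-TZVP//B3LYP-D3(BJ)/def2-SVP raises the barrier, counted from the separated molecules, by 7.5 kcal/mol, both in electronic energy in the gas phase.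

The last level keeps that basis set and changes the functional. I write down a 16.3 kcal/mol barrier in electronic energy above the separated molecules at ωB97X-D/def2-TZVP//B3LYP-D3(BJ)/def2-SVP in the gas phase. Beside it goes a reaction energy in electronic energy between the separate, relaxed molecules of the two sides at ωB97X-D/def2-TZVP//B3LYP-D3(BJ)/def2-SVP in the gas phase that comes to -46.1 kcal/mol. One shift remains open. Set against B3LYP-D3(BJ)/def2-SVP, ωB97X-D/def2-TZVP//B3LYP-D3(BJ)/def2-SVP raises the barrier, counted from the separated molecules, by 9.5 kcal/mol, both in electronic energy in the gas phase.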